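The bonds to make in `O=[C:9]=[CH2:1].BrC=[C:4]=[O:2]>>O=[C:9]1[CH2:1]/[C:4](=C\Br)[O:2]1` are C1-C4 and C9-O2. The step drawn here, read from left to right, is a [2+2] cycloaddition of two ketenes to a 4-alkylidene beta-lactone (the diketene type). What has to give way in exchange? C1-C9 drops to a single bond, and C4-O2 drops to a single bond.

Now, what are you looking at on each side? The left molecule, `[CH2:1]=[C:9]=O`, is the parent ketene. C1 is its methylene end and bears two hydrogens. C9 is its central carbon, double-bonded to C1 on one side and to an unlabelled oxygen on the other. The right molecule, `[O:2]=[C:4]=CBr`, is bromoketene. C4 is its central carbon, double-bonded to O2 on one side and to a carbon on the other, and that carbon carries the bromine and one hydrogen.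

Notice which part of each molecule takes part in the step. From the left molecule you use the carbon-carbon double bond, C1 and C9. From the right molecule you use the carbon-oxygen double bond, C4 and O2. What stays as drawn? The carbon-oxygen double bond on C9 stays, and so does the carbon-carbon double bond from C4 to the bromine-bearing carbon.

And what do you get? The product is `O=[C:9]1[CH2:1]/[C:4](=C\Br)[O:2]1`, with a new ring of four atoms: C9, C1, C4 and O2. C1 keeps its two hydrogens and now links C9 to C4. C9 bears its carbonyl oxygen and O2, while C4 bears O2 and the exocyclic bromine-bearing carbon.

Geometries from B3LYP-D3(BJ)/def2-SVP; on them electronic energies in the gas phase, barriers from the separated molecules. The barrier of this step: 16.2 kcal/mol at M06-2X/def2-TZVP; 15.5 kcal/mol at ωB97M-V/def2-TZVP; the move, -0.7 kcal/mol. Of its class 266 steps are computed alike: for them that move has a median of -0.9 kcal/mol, and eight of ten lie between -1.8 kcal/mol and -0.3 kcal/mol: this step lies inside that span. A next step of this class computed alike: its barrier at M06-2X/def2-TZVP plus the class's median, give or take 0.9 kcal/mol, is what to expect at ωB97M-V/def2-TZVP: it held in eight of ten or more of these steps. Tried on this step: 15.3 kcal/mol expected, 15.5 kcal/mol found at ωB97M-V/def2-TZVP: off by 0.2 kcal/mol, inside the allowance.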